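`COC(=O)[N-:5][N+:9](C)=[CH2:8].Br[C:1]#[CH:7]>>COC(=O)[N:5]1[N:9](C)[CH2:8][CH:7]=[C:1]1Br`

`CCC(=O)[N-:5][N+:9](C)=[CH2:8].Br[C:1]#[CH:7]>>CCC(=O)[N:5]1[N:9](C)[CH2:8][CH:7]=[C:1]1Br`

The pair shown is made of two reactions of a single class: each time, from left to right as drawn, a 1,3-dipolar cycloaddition of an azomethine imine to an alkyne.

The single change between the two structures: the methoxy member has a methoxy group on the carbonyl carbon, and the ethyl member has an ethyl group there. That carbonyl carbon is bonded to N5. The changed group therefore sits further off from the atoms whose bonds change, one atom removed from N5, and its place is the same on the left-hand and right-hand sides.

The left-hand side of each reaction has two separate molecules. One is the azomethine imine, a chain of three atoms: C8 is a methylene end, double-bonded to N9; N9 bears a methyl group and a formal plus charge; N5 bears the carbonyl carbon and a formal minus charge. The other, the same in both members, is an alkyne with bromine on C1, hydrogen on C7 and a triple bond between them. The right-hand side has one molecule, with a five-membered ring of N5, N9, C8, C7 and C1 and no formal charges.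

The new bonds are C8-C7 and N5-C1. C8-N9 drops to a single bond, and C7-C1 drops to a double bond. None of the bonds on the left-hand side is lost outright.

Only the medium changes; the reaction energies stay electronic and at B3LYP-D3(BJ)/def2-SVP; lower means further towards the negative; at 1.0 kcal/mol or less apart, two reaction energies are too close to call; the structures of reactants and products were optimised once, in the gas phase, and both media use them; for both members the reaction energy is taken between the separate, relaxed molecules of the two sides, right-hand side less left-hand side. The reaction energies in the gas phase are -65.0 kcal/mol (the methoxy member) and -65.5 kcal/mol (the ethyl member), 0.5 kcal/mol from each other: no lower member is named. Taken in a conductor-like polarizable continuum model of toluene, the reaction energy is -62.5 kcal/mol in the methoxy member's case and -63.7 kcal/mol in the ethyl member's: the ethyl member is lower in reaction energy by 1.2 kcal/mol. The ethyl member's reaction energy less the methoxy member's equals the energy of an exchange on paper, in which the ethyl member's reaction runs forwards and the methoxy member's backwards. Putting the conductor-like model of toluene in place of the gas phase shifts the methoxy member's reaction energy by +2.5 kcal/mol and the ethyl member's by +1.8 kcal/mol; the difference was -0.5 kcal/mol and becomes -1.2 kcal/mol: a change of 0.7 kcal/mol. From 92 reactions of this class 79 pairs were formed and counted: the median shift of a reaction energy is 2.9 kcal/mol in size, the median change of a difference 0.4 kcal/mol; eight in ten differences change by 1.0 kcal/mol or less; ranking is possible in the gas phase for 55 pairs: in the conductor-like model of toluene the ranking comes out the same in 54, opposite in none, too close to call in 1; this pair is one of the pairs counted for the class. If a pair is a new one of this class, take the difference as it stands in the gas phase and use that value in the conductor-like model of toluene: eight pairs out of ten stay within 1.0 kcal/mol; the ranking is kept in 54 of 55 ranked pairs; single reaction energies are shifted at least twice as much, 2.9 kcal/mol against 0.4 kcal/mol in the median; the counts compare one setting with the other and give no verdict on the continuum model. This pair's own difference changes by 0.7 kcal/mol between the two settings, within the rule's 1.0 kcal/mol; in the gas phase no lower member can be named, while in the conductor-like model of toluene the ethyl member lies lower.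

How often such an estimate holds was counted on some computed cases of the class; for further cases it may hold less often.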